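Structures first: `C/[CH:8]=[CH:1]/[CH:5]=[CH:9]/C.c1cc(C[CH:7]=[O:2])co1>>C[C@@H:8]1[CH:1]=[CH:5][C@H:9](C)[O:2][C@@H:7]1Cc1ccoc1`. The diene `C/[CH:8]=[CH:1]/[CH:5]=[CH:9]/C` has a methyl group on each of its end carbons, C8 and C9. The aldehyde `[O:2]=[CH:7]Cc1ccoc1` brings C7 and O2, and C7 carries a methylene that ends in the 3-furyl group. The other member keeps the diene and takes `COCC[CH:7]=[O:2]`, where the same methylene carries the methoxymethyl group. The one change therefore sits one atom away from the reacting atoms, on the methylene next to C7. In both members C8-C7 forms and C9-O2 forms. C1-C5 rises to a double bond, C8-C1 and C5-C9 drop to single bonds, and C7-O2 drops to a single bond.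

The forecaster reasoned that neither group was conjugated with the carbonyl and that both would behave as alkyl groups at C7. It expected a slight inductive pull from the ether oxygen, which should make that carbonyl marginally more electrophilic. The furan ring would lie over the diene in the endo approach and should gain attractive contact there. The floppy chain would offer less surface for that contact and would give up conformational freedom. The forecaster concluded that the 3-furyl member would have the lower barrier, and it guessed a figure for the gap.

What follows is electronic energy at ωB97M-V/def2-TZVP on geometries from B3LYP-D3(BJ)/def2-SVP in the gas phase, with each barrier counted from the separated molecules, wherever nothing else is named. The blind forecast that the 3-furyl member would have the lower barrier holds: the barrier in electronic energy above the separated molecules at ωB97M-V/def2-TZVP//B3LYP-D3(BJ)/def2-SVP in the gas phase for the methoxymethyl member, 24.7 kcal/mol, is higher than that for the 3-furyl member, 21.6 kcal/mol. Now the size of the gap. The blind forecast of 1.2 kcal/mol for the gap by which the 3-furyl member would lie below the other, both barriers taken in electronic energy above the separated molecules at ωB97M-V/def2-TZVP//B3LYP-D3(BJ)/def2-SVP in the gas phase, came out 1.9 kcal/mol too small, which counts as a hit. Stated from one member to the other, the barrier in electronic energy above the separated molecules at ωB97M-V/def2-TZVP//B3LYP-D3(BJ)/def2-SVP in the gas phase of the 3-furyl member lies 3.1 kcal/mol below that of the methoxymethyl member.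

One convention before the transition states: the bond orders are of Wiberg's kind, in the IAO basis and the charges are IAO charges, at B3LYP-D3(BJ)/def2-SVP. In each transition state the reacting atoms form a ring of six atoms, endo in both members. The bond to ask about is C8-C7, then C9-O2, each with the charges on its two atoms. The two members are about the same in the C8-C7 distance, the C9-O2 distance, the charge on C8, the charge on C9, the charge on C7 and the charge on O2, all at the transition state. For the position along the path, the transition state is central in both members.

The step ends in `C[C@@H]1C=C[C@H](C)O[C@@H]1Cc1ccoc1` for the 3-furyl member and `COCC[C@@H]1O[C@H](C)C=C[C@@H]1C` for the methoxymethyl member. On the energy of these two ends, the reaction energy in electronic energy between the separate, relaxed molecules of the two sides at ωB97M-V/def2-TZVP//B3LYP-D3(BJ)/def2-SVP in the gas phase for the 3-furyl member, -28.0 kcal/mol, is lower than that for the methoxymethyl member, -26.4 kcal/mol.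

Back to the barriers once more, now at the geometry's own level: the barrier in electronic energy above the separated molecules at B3LYP-D3(BJ)/def2-SVP in the gas phase for the methoxymethyl member, 20.2 kcal/mol, is higher than that for the 3-furyl member, 16.5 kcal/mol.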